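`C[Si](C)(C)/[CH:6]=[CH:7]\[CH:1]=[CH:9]/[CH:4]=[CH2:2]`

C2-C6 forms: that is the one new bond you have to make, and nothing comes apart completely. C7-C6, C2-C4 and C9-C1 each drop to a single bond, while C4-C9 and C1-C7 each rise to a double bond. You can read all of this off the trimethylsilyl member as drawn: `C[Si](C)(C)/[CH:6]=[CH:7]\[CH:1]=[CH:9]/[CH:4]=[CH2:2]>>C[Si](C)(C)[C@@H:6]1[CH2:2][CH:4]=[CH:9][CH:1]=[CH:7]1`. What do you end up with? A six-membered ring.

Now for the one change. Here is the other member: `Cl/[CH:6]=[CH:7]\[CH:1]=[CH:9]/[CH:4]=[CH2:2]>>Cl[C@@H:6]1[CH2:2][CH:4]=[CH:9][CH:1]=[CH:7]1`. The chain and the labels stay as they were, and the group on C6 is now chloro where it was trimethylsilyl. Where does that put the change relative to the reacting atoms? Right on one of them: C6 is an atom that gains a bond, and the group sits directly on one end of the new bond C2-C6.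

That leaves you with three open questions. What does swapping this group do to the barrier? What does it do to the new bond at the transition state? And where does the step end?

Before any energies, you need the convention: energies are given in electronic energy at ωB97M-V/def2-TZVP//B3LYP-D3(BJ)/def2-SVP in the gas phase, unless something else is named, and a barrier is counted from the reactant at its lowest located minimum. So, what about the barrier? From the chloro member to the trimethylsilyl member the barrier in electronic energy above the reactant at its lowest located minimum at ωB97M-V/def2-TZVP//B3LYP-D3(BJ)/def2-SVP in the gas phase goes down by 7.2 kcal/mol, from 36.7 kcal/mol to 29.5 kcal/mol.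

Now take the two transition states in turn. The group stands on C6. The bond to ask about is C2-C6. How long is it in each optimised structure? C2-C6 at the transition state of the trimethylsilyl member, 2.36 Å, is longer than that bond at the transition state of the chloro member, 2.31 Å.

How far along is the step at that point? One note on terms here: by bond order is meant the Wiberg bond order in the IAO basis, at B3LYP-D3(BJ)/def2-SVP. In the calculation, the transition state is early in both members.

And where does each member finish, once the ring has closed? The reaction energy in electronic energy between the separate, relaxed molecules of the two sides at ωB97M-V/def2-TZVP//B3LYP-D3(BJ)/def2-SVP in the gas phase for the chloro member, -20.5 kcal/mol, and that for the trimethylsilyl member, -19.7 kcal/mol, are about the same.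

Finally, go back to the barriers, this time from the method that produced the geometries, and set them beside the figures you saw earlier: the barrier in electronic energy above the reactant at its lowest located minimum at B3LYP-D3(BJ)/def2-SVP in the gas phase for the chloro member, 34.8 kcal/mol, is higher than that for the trimethylsilyl member, 27.9 kcal/mol.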